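The ring of atoms in which the bonds change comes from this reaction: `C[C:2](C)=[N+:3]=[N-:9].C/[CH:1]=[CH:7]/[N+](=O)[O-]>>C[C:2]1(C)[N:3]=[N:9][C@@H:1](C)[C@@H:7]1[N+](=O)[O-]`. At the saddle point that ring holds five atoms: C2, N3, N9, C1 and C7. The step drawn here, read from left to right, is a 1,3-dipolar cycloaddition of a diazo compound to an alkene.

What does each partner bring to that ring? The diazo compound brings three atoms in a row: C2, N3 and N9. As drawn, C2 is double-bonded to N3 and N3 is double-bonded to N9, with a formal positive charge on N3 and a formal negative charge on N9. The alkene brings two atoms, C1 and C7, joined by a double bond.

What do the reacting atoms carry? C2 bears two methyl groups and no hydrogen. N3 and N9 bear no substituent, and N9 is the end of the chain. C1 bears one methyl group and one hydrogen. C7 bears one hydrogen and a nitro group, attached through the nitrogen of that group, which has formal charges of its own. As drawn, the methyl group on C1 and the nitro group on C7 stand trans across the double bond.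

Which atoms become joined? Two bonds form in the same step. C2-C7 forms between the carbon with the two methyl groups and the carbon with the nitro group. N9-C1 forms between the end nitrogen and the carbon with the methyl group. The two ends of the three-atom chain thus attach to the two carbons of the alkene.

What happens to the bonds already present? As drawn, no bond breaks. C2-N3 drops to a single bond, and C7-C1 drops to a single bond. The link between N3 and N9 is drawn double on both sides of the arrow, and the formal charges on these two atoms are absent from the product.

What does the product look like? It is a five-membered ring that runs C2, N3, N9, C1, C7 and back to C2. C2 now has four single bonds: to its two methyl groups, to N3 and to C7. C7 stands between C2 and C1 and still bears its hydrogen and the nitro group, which keeps its formal charges. C1 stands between C7 and N9 and still bears its methyl group and hydrogen.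

How far a bond has come means the share that it has made of its change in Wiberg bond order between the path's two ends; energies are electronic, at B3LYP-D3(BJ)/def2-SVP, in the gas phase, counted from the complex of the two partners. 12.4 kcal/mol is the barrier, -25.0 kcal/mol the reaction energy. At the saddle point C2-C7 measures 2.33 Å (bond order 0.28) and N9-C1 measures 2.09 Å (bond order 0.39).

On the mean the two forming bonds have come 34% of their way at the saddle point; the 657 steps of its class computed alike show a median of 34%, eight of ten between 27% and 39%: this step lies inside that span. These steps split at their median reaction energy, -23.3 kcal/mol: the more downhill half has its saddle points at a median of 32%, the other half at 37%: in this class the bonds have come less far at the saddle points of the more downhill steps; this step is of the more downhill half. Three classes, computed alike and ordered by their median reaction energies, each with that median and, behind it, the median of how far the bonds have come at its saddle points: 223 steps of the kind a 1,3-dipolar cycloaddition of a nitrone to an alkyne: -43.3 kcal/mol, 31%; this step's own class, 657 steps: -23.3 kcal/mol, 34%; 128 steps of the kind a loss of dihydrogen from a five-membered ring (a 1,4-elimination across the ring): +10.1 kcal/mol, 47%. Within 7 points of the median of this step's class: there lie eight of ten or more of its steps, and so much a next step of the class has to allow for; less far the more downhill that next step is. For steps of this kind the more reliable ωB97M-V/def2-TZVP puts the reaction energy about 8 kcal/mol lower than B3LYP-D3(BJ)/def2-SVP does, which would make it about -33 kcal/mol for this step. At ωB97M-V/def2-TZVP the median reaction energy for this step's class would be about -31 kcal/mol in place of -23.3 kcal/mol.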